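The ketene `CO[CH:1]=[C:2]=O` has a methoxy group and a hydrogen on C1, and C1 is double-bonded to C2. C2 carries nothing else but its own oxygen, also double-bonded, which gives the cumulated chain of a ketene. The aldehyde `CC(C)(C)OC[CH:9]=[O:3]` has O3 double-bonded to C9. C9 carries a hydrogen and a methylene, and from that methylene an ether oxygen leads on to a tert-butyl group. The group next to the reacting carbonyl is therefore tert-butoxymethyl, and the group on the reacting ketene carbon is methoxy.

Written out for the cis lactone, the reaction is `CO[CH:1]=[C:2]=O.CC(C)(C)OC[CH:9]=[O:3]>>CO[C@H:1]1[C:2](=O)[O:3][C@H:9]1COC(C)(C)C`. C1-C9 forms as a new bond, and C2-O3 forms as a new bond. C1-C2 drops to a single bond, and C9-O3 drops to a single bond. C2 keeps its own oxygen as the lactone carbonyl. The product is a four-membered lactone, a ring of three carbons and one oxygen. The methoxy group and the tert-butoxymethyl group stay as drawn on the ring.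

Both paths make the same bonds, so the fork is one of names: the cis lactone `CO[C@H:1]1[C:2](=O)[O:3][C@H:9]1COC(C)(C)C` and the trans lactone `CO[C@@H:1]1[C:2](=O)[O:3][C@H:9]1COC(C)(C)C`. The two drawn products differ in the configuration at C1, and C9 is drawn the same in both.

The forecaster pictured the aldehyde arriving roughly perpendicular to the ketene plane. The two paths would then differ in the aldehyde face turned toward the ketene. The cis ring should come from the approach that points the tert-butoxymethyl group toward the methoxy group on C1. The forecaster reasoned that the methoxy group would lie flat as a small group, and that its oxygen lone pairs would attract the positive character building at C9. The trans approach should send the tert-butoxymethyl group past the ketene oxygen, and it should lose that attraction. The forecaster also thought that the ether oxygen of the tert-butoxy group could lean toward C2 more easily on the cis path. The forecaster expected that the cis lactone path would have the lower barrier, and that the gap would rest on these contacts at the transition state.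

Barriers are counted from the separated molecules; unless something else is named they are given in electronic energy, in the gas phase, at ωB97M-V/def2-TZVP//B3LYP-D3(BJ)/def2-SVP. The blind forecast that the cis lactone path would have the lower barrier holds: the barrier in electronic energy above the separated molecules at ωB97M-V/def2-TZVP//B3LYP-D3(BJ)/def2-SVP in the gas phase on the cis lactone path, 11.7 kcal/mol, is lower than that on the trans lactone path, 12.8 kcal/mol. As for the size of the gap, the blind forecast of 1.5 kcal/mol for the gap by which the cis lactone path would lie below the other, both barriers taken in electronic energy above the separated molecules at ωB97M-V/def2-TZVP//B3LYP-D3(BJ)/def2-SVP in the gas phase, came out 0.4 kcal/mol too large, which counts as a hit.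

In the calculation, the cis lactone path is favoured over the trans lactone path, of the paths computed, and the barrier in electronic energy above the separated molecules at ωB97M-V/def2-TZVP//B3LYP-D3(BJ)/def2-SVP in the gas phase of the trans lactone path lies 1.1 kcal/mol above that of the cis lactone path.

Next come the transition states, one path at a time. For what comes next, bond orders are Wiberg bond orders in the IAO basis, at B3LYP-D3(BJ)/def2-SVP. The cis lactone path shows 2.33 Å for C1-C9 and 1.97 Å for C2-O3 at the transition state of the cis lactone path. On that path the two forming bonds have made 25% of their change in bond order on average, with a synchronicity of 0.90 at the transition state of the cis lactone path.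

Turning to the trans lactone path, its saddle point has 2.50 Å for C1-C9 and 1.82 Å for C2-O3 at the transition state of the trans lactone path. There the two forming bonds have made 30% of their change in bond order on average, with a synchronicity of 0.69 at the transition state of the trans lactone path.

Set side by side, the mean share of their change in bond order that the two forming bonds have made at the transition state of the cis lactone path, 25%, and that at the transition state of the trans lactone path, 30%, are about the same. The transition state is early in both paths. The synchronicity at the transition state of the trans lactone path, 0.69, is smaller than that at the transition state of the cis lactone path, 0.90.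

Does the C1-C9 distance at the transition state go along with the barrier here?

In this pair the lower barrier in electronic energy above the separated molecules at ωB97M-V/def2-TZVP//B3LYP-D3(BJ)/def2-SVP in the gas phase goes with the shorter C1-C9 distance at the transition state.

Now the product side of each path. The reaction energy in electronic energy between the separate, relaxed molecules of the two sides at ωB97M-V/def2-TZVP//B3LYP-D3(BJ)/def2-SVP in the gas phase on the cis lactone path, -44.3 kcal/mol, and that on the trans lactone path, -44.0 kcal/mol, are about the same.

A second pair of barriers belongs in these notes. The cis lactone path has a barrier on the cis lactone path of 6.5 kcal/mol in electronic energy above the separated molecules at B3LYP-D3(BJ)/def2-SVP in the gas phase. The trans lactone path has a barrier on the trans lactone path of 7.5 kcal/mol in electronic energy above the separated molecules at B3LYP-D3(BJ)/def2-SVP in the gas phase.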